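Two bonds have to break in `O=[C:8]1[CH2:7][CH:2]=[CH:1][CH2:5][O:3]1>>O=[C:8]=[O:3].[CH2:7]=[CH:2][CH:1]=[CH2:5]`: C7-C8 and C5-O3. No bond forms between atoms that start out unconnected; every other change is a change of order along a bond already present. The reactant `O=[C:8]1[CH2:7][CH:2]=[CH:1][CH2:5][O:3]1` is a six-membered ring of five carbons and one oxygen, a cyclic ester with one carbon-carbon double bond in the ring. The products are carbon dioxide, `O=[C:8]=[O:3]`, and a four-carbon diene, `[CH2:7]=[CH:2][CH:1]=[CH2:5]`. As drawn, from left to right, this step is a retro-hetero-Diels-Alder loss of carbon dioxide from a 3,6-dihydro-2-pyranone to a diene. Going round the ring from the carbonyl carbon, C8 is bonded to C7, C7 to C2, C2 to C1 by the double bond, C1 to C5, C5 to O3, and O3 to C8, so the ring closes through the ester oxygen. C8 carries the carbonyl oxygen, which bears no label and stays on C8 throughout. C7 and C5 are methylene groups with two hydrogens each; C7 stands next to the carbonyl carbon and C5 next to the ester oxygen. C2 and C1 bear one hydrogen each. No alkyl, aryl or other substituent stands on any of these four carbons, and all six hydrogens stay where they are drawn. Breaking C7-C8 detaches the carbonyl carbon from one end of the carbon chain, and breaking C5-O3 detaches the ester oxygen from the other end. C8 and O3 stay bonded to each other and depart as one molecule. O3-C8 rises to a double bond, which gives C8 two double bonds to oxygen. In the chain, C7-C2 rises to a double bond, C1-C5 rises to a double bond, and C2-C1 drops to a single bond. The four carbons C7, C2, C1 and C5 keep their sequence: C7 and C5 become the methylene ends of the diene, and C2 and C1 its inner carbons. How far a bond has come means the share that it has made of its change in Wiberg bond order between the path's two ends; energies are electronic, at B3LYP-D3(BJ)/def2-SVP, in the gas phase, counted from the minimum at the reactant end of the path. The step has a barrier of 40.3 kcal/mol and a reaction energy of +0.4 kcal/mol. At the saddle point C7-C8 measures 1.79 Å (bond order 0.60) and C5-O3 measures 2.16 Å (bond order 0.30). The 409 steps of its class, computed alike, have a median of 53% for how far the two breaking bonds have come at the saddle point, and eight of ten lie between 50% and 56%; here it is 53% on the mean: this step lies inside that span. Up to a reaction energy of -0.4 kcal/mol, their median, these steps make up the half with the lower reaction energies, with saddle points at a median of 53%; the other half at 54%: within a point of each other: in this class the two halves do not part; this step is of the half with the higher reaction energies. Taken class by class, 87 classes computed alike: the classes' saddle points lie at a median of 27% in the third with the most downhill median reaction energies (-107.9 kcal/mol to -31.5 kcal/mol), 39% in the middle third, 51% in the third at the uphill end (-9.5 kcal/mol to +39.7 kcal/mol); this step's class, at -0.4 kcal/mol, belongs to the last third; for related steps textbooks know this direction, the more downhill the earlier the saddle point, as the Hammond postulate. Of every 100 steps of this step's class 0 have the bond in C7-C8's place further along at the saddle point, 100 the one in C5-O3's place, and in 0 the two are level or no call can be made; in this step C5-O3 is the further along. Within 3 points of the median of this step's class: there lie eight of ten or more of its steps, and so much a next step of the class has to allow for.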